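Start with the drawing of the reactant, `[H]/N=C(/NC)NC(=C)C`, and find its middle. With labels it reads `[H]/N=[C:1](\[NH:5][C:7](=C)C)[NH:4]C`. C1 is the carbon that holds three nitrogens: an imine nitrogen, N4 and N5. N4 carries a methyl group and a hydrogen. N5 carries a hydrogen and C7, the inner carbon of an isopropenyl group.

Now look at the product, `[H]/N=[C:1](\[NH-:5])[N@@H+:4](C)[C:7](=C)C`. Where has C7 gone? It sits on N4. So N4-C7 forms and N5-C7 breaks, and the isopropenyl group has moved from one nitrogen of C1 to the other. What is left on the two nitrogens? N4 now has four partners and a formal positive charge; N5 keeps one hydrogen and a formal negative charge. Which atoms take part in the move? N4, C1, N5 and C7, and at the transition state they form a ring of four atoms.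

How high is the barrier for such a move? Before you look at this reaction's own number, you can ask what related reactions tell you. What do the members share?

What makes these reactions one class: N4-C7 forms, N5-C7 breaks, and N4-C1 and N5-C1 change their bond order; one reactant molecule; the RGD1 data set, computed anew at B3LYP-D3(BJ)/def2-SVP. Nothing else is shared by rule. The numbers of the class are counted over 38 of the reactions of this class from the RGD1 data set that we have computed anew, each with a path of our own that joins its two ends.

You need a convention for the energies, and here it is: barriers are counted from the minimum at the reactant end of the path; unless something else is named they are given in electronic energy, in the gas phase, at ωB97M-V/def2-TZVP//B3LYP-D3(BJ)/def2-SVP. How close does such a card come when it is tried on its own members? The test yields a mean absolute error of 16.0 kcal/mol for the card's own estimate of the barrier in electronic energy (the median of the other members), each member left out in turn. Keep that number beside you while you read on.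

Now the anchor itself. The collected barriers have a median barrier of the class of 57.8 kcal/mol in electronic energy above the minimum at the reactant end of the path. How wide is the spread around it? At one end stands a 10th-percentile barrier of the class of 24.8 kcal/mol. At the other end stands a 90th-percentile barrier of the class of 72.7 kcal/mol.

What does the card say for our isopropenyl shift, and how did that turn out? Here the class card's estimate of 57.2 kcal/mol for the barrier in electronic energy above the minimum at the reactant end of the path at ωB97M-V/def2-TZVP//B3LYP-D3(BJ)/def2-SVP in the gas phase, made without this reaction, came out 8.6 kcal/mol too low. For the reaction itself the calculation finds a barrier of 65.8 kcal/mol in electronic energy above the minimum at the reactant end of the path at ωB97M-V/def2-TZVP//B3LYP-D3(BJ)/def2-SVP in the gas phase. And where does the product with its two formal charges lie? The path ends with a reaction energy of 32.1 kcal/mol in electronic energy between the minima at the two ends of the path at ωB97M-V/def2-TZVP//B3LYP-D3(BJ)/def2-SVP in the gas phase.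

The lengths remain. What does the card hold for the breaking bond? Its members show a median N5-C7 length of 1.75 Å at the transition states of the class and a 10th-percentile N5-C7 length of 1.58 Å. For the forming bond there is a 90th-percentile N4-C7 length of 2.02 Å. Turn to our own case, the forming bond to begin with: the class card's estimate of 1.73 Å for N4-C7 at the transition state, made without this reaction, came out 0.04 Å too long. For the breaking bond, the class card's estimate of 1.74 Å for N5-C7 at the transition state, made without this reaction, came out 0.04 Å too short. What does the saddle point of this reaction look like, then? In the optimised structure, N4-C7 at the transition state, 1.69 Å, is shorter than N5-C7, 1.78 Å.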